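`Cl[C:7]1=[CH:9]C[CH:4]=[CH:8]1.FC(F)(F)[CH:1]=[O:6]>>FC(F)(F)[C@@H:1]1[C@H:9]2C[C@H:4]([CH:8]=[C:7]2Cl)[O:6]1`

`Cl[C:7]1=[CH:9]C[CH:4]=[CH:8]1.C[CH:1]=[O:6]>>C[C@H:1]1[C@@H:9]2C[C@@H:4]([CH:8]=[C:7]2Cl)[O:6]1`

The pair shown is made of two reactions of a single class: from left to right as drawn, a hetero-Diels-Alder reaction of a diene with a heterodienophile each time.

The trifluoromethyl member and the methyl member differ in one group on C1: a trifluoromethyl group in the trifluoromethyl member, a methyl group in the methyl member. On the left-hand side of each reaction stand two separate molecules. One is a five-membered carbon ring that carries chlorine on C7, has the double bonds C9-C7 and C8-C4, and holds a methylene carbon between C9 and C4. The other is an aldehyde whose carbon C1 is double-bonded to O6. On the right-hand side of each reaction stands one bicyclic molecule, in which a six-membered ring of C1, C9, C7, C8, C4 and O6 is spanned by that methylene carbon. Two bonds form, C9-C1 and C4-O6, and each links the two molecules of the left-hand side. C9-C7 drops to a single bond, C8-C4 drops to a single bond and C1-O6 drops to a single bond, while C7-C8 rises to a double bond. The changed group sits directly on C1 on both sides, on an atom whose bonds change: on the left-hand side C1 is the aldehyde carbon, on the right-hand side the ring carbon between C9 and O6.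

A reaction energy is, for both members, the difference between the separate, relaxed molecules of the two sides, left-hand side subtracted from right-hand side; the structures of reactants and products were optimised once, at B3LYP-D3(BJ)/def2-SVP, and both levels use them; lower means more negative or less positive, and a lower member is named only where the two differ by more than 1.0 kcal/mol; the reaction energies compared are electronic ones, for the gas phase.

The trifluoromethyl member has a reaction energy of -18.9 kcal/mol at B3LYP-D3(BJ)/def2-SVP, the methyl member one of -10.4 kcal/mol; the difference comes to 8.5 kcal/mol, and the lower value belongs to the trifluoromethyl member.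

For the reaction energy at B3LYP-D3(BJ)/def2-TZVP the calculation returns -11.1 kcal/mol for the trifluoromethyl member and -3.8 kcal/mol for the methyl member; the trifluoromethyl member's reaction energy is the lower of the two, by 7.3 kcal/mol.

Subtracting the trifluoromethyl member's reaction energy from the methyl member's gives the energy of a formal exchange: the methyl member's reaction forwards, the trifluoromethyl member's backwards.

As the level changes, the trifluoromethyl member's reaction energy shifts by +7.8 kcal/mol, the methyl member's by +6.6 kcal/mol; the difference reads +8.5 kcal/mol at B3LYP-D3(BJ)/def2-SVP and +7.3 kcal/mol at B3LYP-D3(BJ)/def2-TZVP and so changes by 1.2 kcal/mol.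

For this class the count runs over 527 pairs, which draw on 530 reactions: 0.4 kcal/mol is the median size of a difference's change, 6.7 kcal/mol that of a reaction energy's shift; in eight pairs out of ten the change is 1.0 kcal/mol or less; a lower member is named at B3LYP-D3(BJ)/def2-SVP in 381 pairs; at B3LYP-D3(BJ)/def2-TZVP that member stays lower in 360, gives way in 2, and the call is too close in 19; that count includes this pair.

If the pair is a new one of this class, estimate the difference at B3LYP-D3(BJ)/def2-TZVP by the one at B3LYP-D3(BJ)/def2-SVP; eight times out of ten the two lie within 1.0 kcal/mol; the lower member stays the lower in 360 of 381 pairs that can be ranked; one reaction energy alone shifts by 6.7 kcal/mol in the median, at least double the 0.4 kcal/mol of a difference; the counts compare one setting with the other and give no verdict on either level.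

This pair: a change of 1.2 kcal/mol in the difference, outside the 1.0 kcal/mol that covers eight pairs in ten; at B3LYP-D3(BJ)/def2-SVP as at B3LYP-D3(BJ)/def2-TZVP, the lower reaction energy belongs to the trifluoromethyl member.

How often such an estimate holds was counted on some computed cases of the class; for further cases it may hold less often.

The reaction energies are better taken from ωB97M-V/def2-TZVP, which on the same geometries gives -19.9 kcal/mol for the trifluoromethyl member and -12.0 kcal/mol for the methyl member.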